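The reactant on the left of `C/C(C1CCC1)=[C:1]1\[CH2:8][C:9](=O)[O:2]1>>CC(C1CCC1)=[C:1]=[CH2:8].O=[C:9]=[O:2]` has a methyl group and a cyclobutyl ring on the alkene carbon attached to C1.

As drawn, from left to right, this step is a loss of carbon dioxide from a 4-alkylidene beta-lactone to an allene.

The reactant holds a ring of four atoms: C1, C8, C9 and O2. C1 is the ring carbon that carries the exocyclic double bond, and it is also bonded to the ring oxygen O2. C8 is a methylene carbon with two hydrogens, placed between C1 and C9. C9 is the carbonyl carbon of a cyclic ester, and it bears O2 as the ester oxygen.

Two bonds of this ring break: C8-C9 and O2-C1. C8-C1 rises to a double bond, which gives the allene `[CH2:8]=[C:1]=C(C)C1CCC1`: C1 now bears two double bonds, and C8 is a methylene end. C9-O2 rises to a double bond, and C9 departs with both of its oxygens as `O=C=O`.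

Counted from the reactant at its lowest located minimum: electronic energies, gas phase, geometries from B3LYP-D3(BJ)/def2-SVP throughout. This step's barrier reads 45.9 kcal/mol at B3LYP/def2-SVP and 45.0 kcal/mol at B3LYP-D3(BJ)/def2-SVP, a move by -0.9 kcal/mol. Over 60 steps of the class, computed alike, that change has a median of -0.8 kcal/mol; its middle eight tenths run from -1.4 kcal/mol to -0.4 kcal/mol: this step lies inside that span. The rule to carry over to a next step of this class computed alike: barrier at B3LYP/def2-SVP plus the class's median gives the barrier at B3LYP-D3(BJ)/def2-SVP, within 0.6 kcal/mol for eight of ten or more of the steps counted. If nothing is added, this step's barrier at B3LYP/def2-SVP is 0.9 kcal/mol off the one at B3LYP-D3(BJ)/def2-SVP; adding the median gives 45.1 kcal/mol and leaves 0.1 kcal/mol: within the allowance. This step is itself among the 60 steps counted.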